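`F[C:1]F.COC(OC)[C:6](C)=[CH2:2]`

The bonds that have to be made are C1-C2 and C1-C6, and they are made in `F[C:1]F.COC(OC)[C:6](C)=[CH2:2]>>COC(OC)[C@@:6]1(C)[C:1](F)(F)[CH2:2]1`. As drawn, from left to right, this step is an addition of a singlet carbene to an alkene (cyclopropanation). One partner, `F[C:1]F`, is difluorocarbene: a single carbon, C1, bearing two fluorine atoms. The other, `[CH2:2]=[C:6](C)C(OC)OC`, is an alkene that carries an acetal, with its double bond between C2 and C6. C2 is an unsubstituted methylene end. C6 is the substituted end, bearing a methyl group and a dimethoxymethyl group, whose central carbon holds two methoxy groups. The two ends of the double bond are therefore different. The product side holds one molecule, `COC(OC)[C@:6]1(C)[CH2:2][C:1]1(F)F`, a cyclopropane with a three-membered ring of carbon atoms. C1-C2 forms and C1-C6 forms, and both of these new bonds start from the carbene carbon. C1 has two bonds on the reactant side and four on the product side. No bond breaks outright in the drawing: C2-C6 drops to a single bond and stays as the third side of the ring. C6 is a stereocentre on the product side, and the drawing gives one configuration at it; the reactants as drawn have no stereocentre. Throughout this class two molecules become one; the two reaction energies told here are taken between the separate, relaxed molecules of the two sides, as the product side's energy less the reactant side's; everything here is at B3LYP-D3(BJ)/def2-SVP in the gas phase, the geometries and harmonic frequencies too; each species counts as an ideal gas at 1 atm, 298.15 K. A correction of +16.7 kcal/mol leads from this step's reaction energy of -56.8 kcal/mol in electronic energy to -40.1 kcal/mol in free energy. +13.7 kcal/mol is the entropy term by itself: two freely moving molecules have become one, which trades translation and rotation for vibration; the remaining +3.0 kcal/mol of the correction comes from zero-point energy and thermal enthalpy. Taking every class together, over 22,021 computed steps in which two molecules become one, none larger than 28 non-hydrogen atoms, the corrections have their median at +18.1 kcal/mol; +16.1 kcal/mol to +19.7 kcal/mol holds four in five; without a class to go by, the estimate is the electronic reaction energy plus 18.1 kcal/mol, give or take 2.0 kcal/mol. That count is mostly of cycloadditions, though, and a whole class of any kind can lie outside its margin, often at about 15 kcal/mol. Counting this class alone, 134 steps give a median correction of +16.7 kcal/mol, four in five between +16.1 kcal/mol and +17.2 kcal/mol; this step lies inside that range. The reaction energy in free energy of a further step of this class is estimated by its electronic reaction energy plus 16.7 kcal/mol, the margin being 0.6 kcal/mol, as far as that range reaches from the median; a margin here is on the correction alone, not on the reaction energy's own accuracy. This step by the coarser rule: -38.7 kcal/mol, against -40.1 kcal/mol from the calculation, a gap of 1.4 kcal/mol, inside that rule's margin of 2.0 kcal/mol. With the class's median, -56.8 kcal/mol plus 16.7 kcal/mol, the estimate for this step, -40.1 kcal/mol, meets the computed value to the tenth; on this step the class's rule is the closer of the two.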